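What can be trusted before any number is the drawing: `CC(C)(C)O[CH2:3][C:4][N:6](C)C>>CC(C)(C)O/[CH:3]=[CH:4]/[N:6](C)C`. On the left, C3 carries the tert-butoxy group through its oxygen, along with H3 and one further hydrogen. Its neighbour C4 carries the dimethylamino group through N6, has no hydrogen at all, and is bonded to C3 and N6 alone. On the right, the former H3 stands on C4. The step drawn here, read from left to right, is a 1,2-shift of hydrogen in a singlet carbene. From the drawing, H3-C4 forms, H3-C3 breaks, and C3-C4 rises to a double bond.

That much is bookkeeping, and it leaves the real questions open. Does one saddle point separate the two ends? The path has a single stage. The saddle point carries a single imaginary frequency of 1261i cm-1. Which bond carries that motion? Of the stretching of the two forming and breaking bonds in the imaginary mode, H3-C3 makes up 68%.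

What has to be known next is where H3 stands at the saddle point, and for that the reference lengths come in. The calculation has H3-C3 at 1.11 Å at the reactant end of the path, and for the new bond H3-C4 at 1.09 Å at the product end of the path. The optimised saddle point has 1.30 Å for H3-C4 and 1.38 Å for H3-C3 at the transition state.

Distances are one measure of progress, and a sceptic wants a second. Here by bond order is meant the Wiberg bond order in the IAO basis, by charge the IAO charge, at B3LYP-D3(BJ)/def2-SVP. The same structure shows an H3-C4 bond order of 0.48 at the transition state and an H3-C3 bond order of 0.41. H3-C4 has covered 50% of the way to its product bond order, and H3-C3 has covered 55% of the way to its product bond order. The calculation assigns a synchronicity of 0.95 at the transition state. Where, then, does this structure lie between reactant and product? The saddle point is central.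

What of the bonds to the heavy atoms, which the moving hydrogen leaves in place? The saddle point has a C3-C4 bond order of 1.34 at the transition state and an N6-C4 bond order of 1.25.

Does charge shift between the two carbons as H3 travels? The reactant has a charge of -0.05 e on C3 at the reactant end of the path, set against a charge of 0.06 e on C3 at the transition state. The neighbouring carbon shows a charge of -0.20 e on C4 at the reactant end of the path, and then a charge of -0.31 e on C4 at the transition state.

None of this has yet told us the price of the step. From here on, what follows is electronic energy at ωB97M-V/def2-TZVP on geometries from B3LYP-D3(BJ)/def2-SVP in the gas phase, with each barrier counted from the minimum at the reactant end of the path, wherever nothing else is named. How high is the climb? The step has a barrier that comes to 28.4 kcal/mol above the minimum at the reactant end of the path, in electronic energy at ωB97M-V/def2-TZVP//B3LYP-D3(BJ)/def2-SVP in the gas phase.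

And where does the path end? The two ends are separated by a -28.3 kcal/mol reaction energy between the minima at the two ends of the path, in electronic energy at ωB97M-V/def2-TZVP//B3LYP-D3(BJ)/def2-SVP in the gas phase.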